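The drawn reaction `O=[S@@:6](c1ccccc1)[O:3][CH2:1][CH:8]=[CH2:7]>>O=[S:6](c1ccccc1)([CH2:7][CH:8]=[CH2:1])=[O:3]` puts three groups on the sulfur S6 of the reactant: a phenyl ring, an oxygen joined by a double bond, and O3, joined by a single bond. O3 carries the allyl chain, which runs from the methylene carbon C1 through the methine carbon C8 to the terminal methylene carbon C7, with the carbon-carbon double bond drawn at C7-C8. S6 is drawn as a stereocentre. The step drawn here, read from left to right, is a [2,3] rearrangement of an allyl sulfinate to an allyl sulfone. The C1-O3 bond breaks and the C7-S6 bond forms. C7-C8 drops to a single bond, C8-C1 rises to a double bond, and O3-S6 rises to a double bond. At the saddle point the reacting atoms S6, O3, C1, C8 and C7 form a ring of five atoms. In the product `[CH2:1]=[CH:8][CH2:7][S:6](=O)(=[O:3])c1ccccc1`, S6 bears two doubly bonded oxygens and a new bond to carbon, and it is no longer a stereocentre as drawn; C7 is now the methylene carbon on sulfur, and C1 is the terminal methylene carbon of the double bond. On geometries from B3LYP-D3(BJ)/def2-SVP throughout: electronic energies in the gas phase, with barriers from the reactant at its lowest located minimum. The barrier of this step: 33.5 kcal/mol at B3LYP-D3(BJ)/def2-SVP; 34.9 kcal/mol at ωB97M-V/def2-TZVP; the move, +1.4 kcal/mol. In its class the 98 steps computed alike have a median move of +0.7 kcal/mol; eight of ten are found in the span from -0.7 kcal/mol to +1.6 kcal/mol: this step lies inside that span. A median move of +0.7 kcal/mol is less than the scatter around it: the allowance counts for more than the median; the barrier at ωB97M-V/def2-TZVP of a next step computed alike is estimated by its barrier at B3LYP-D3(BJ)/def2-SVP with the class's median added, give or take 1.4 kcal/mol: eight of ten or more of the counted steps lay inside. The bare distance between this step's two barriers is 1.4 kcal/mol; once the median is added the distance is 0.7 kcal/mol (the sum: 34.2 kcal/mol): within the allowance. This step is one of the 98 steps counted.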